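How far has the breaking sulfur-carbon bond stretched at the saddle point of this step, and what does the passage cost?

The reaction as drawn is `C[C@@H:2]1[S:3][CH:9]=[C:7]1c1ccc([N+](=O)[O-])cc1>>C/[CH:2]=[C:7](\c1ccc([N+](=O)[O-])cc1)[CH:9]=[S:3]`. As drawn, from left to right, this step is a four-electron ring opening of a 2H-thiete.

Start with what the drawing fixes. The reactant holds a four-membered ring of C2, S3, C9 and C7. C2 carries a methyl group and a hydrogen, C9 carries a hydrogen, and C7 carries a phenyl ring with a nitro group in the para position. S3-C2 breaks. S3-C9 rises to a double bond, C7-C2 rises to a double bond, and C9-C7 drops to a single bond. The product is an open chain that ends at S3.

The drawing leaves several things open. Do these changes keep pace along the path? How much of S3-C2 is gone at the top? Is there a genuine saddle point between the two structures at all? The optimised structure at the top has a single imaginary frequency of 381i cm-1. Now the length of the breaking bond: the path runs from S3-C2 measuring 1.89 Å at the reactant end of the path to S3-C2 measuring 2.49 Å at the transition state.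

What bonding remains at that stretch? By bond order is meant the Wiberg bond order in the IAO basis, by charge the IAO charge, at B3LYP-D3(BJ)/def2-SVP. S3-C2 has made 51% of its change in bond order at the transition state, with a bond order of 0.54 for S3-C2. And what of S3-C9, C7-C2 and C9-C7, the bonds that stay in the chain? The saddle point holds a bond order of 1.44 for S3-C9, a bond order of 1.25 for C7-C2 and a bond order of 1.46 for C9-C7.

Where, then, does this structure lie between reactant and product? The saddle point is central, and along the path the bonds change in one stage.

Which end of the breaking bond takes up electrons on the way to the top? Each atom has to be checked against its own start. The sulfur end runs from a charge of 0.14 e on S3 at the reactant end of the path to a charge of -0.04 e on S3 at the transition state. The carbon end runs from a charge of -0.13 e on C2 at the reactant end of the path to a charge of 0.00 e on C2 at the transition state.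

The cost is the question still open. Unless something else is named, barriers are counted from the reactant at its lowest located minimum and given in electronic energy, in the gas phase, at ωB97M-V/def2-TZVP//B3LYP-D3(BJ)/def2-SVP. For the passage over this saddle point, the calculation gives a barrier of 28.3 kcal/mol at ωB97M-V/def2-TZVP//B3LYP-D3(BJ)/def2-SVP in the gas phase, in electronic energy, above the reactant at its lowest located minimum. And where does the step end, once the chain is open? The open chain comes with a 0.3 kcal/mol reaction energy at ωB97M-V/def2-TZVP//B3LYP-D3(BJ)/def2-SVP in the gas phase, in electronic energy, between the reactant and the product, each at its lowest located minimum.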